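Student: How far is the barrier of this step corrected, and what margin do I keep on a further step of the class?

Tutor: Start with what sits at the reacting atoms in `C[S@:7](=[O:3])[C:6](C)(C)[CH2:9]CC(=O)C(F)(F)F>>C[S:7][OH:3].C[C:6](C)=[CH:9]CC(=O)C(F)(F)F`. As drawn, from left to right, this step is a sulfoxide syn elimination. The reactant is one open chain, and S7 is drawn as a stereocentre. S7 carries a methyl group, O3 by a double bond, and C6. C6 holds S7, two methyl groups and C9, and it bears no hydrogen. C9 is a methylene carbon: it bears H9, a second hydrogen and a further methylene group. That further methylene group joins C9 to a ketone carbonyl carbon, which also bears a trifluoromethyl group. Now the bonds. Two drawn bonds break: C6-S7, which parts the chain from the sulfur, and H9-C9. One drawn bond forms, H9-O3. C9-C6 rises to a double bond, and S7-O3 drops to a single bond. Two molecules result. In `C[S:7][OH:3]`, S7 now bears just its methyl group and O3, and O3 bears the former H9 as a hydroxyl group. In the alkene `C[C:6](C)=[CH:9]CC(=O)C(F)(F)F`, C6 has its two methyl groups on the new double bond, and C9 has one hydrogen.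

In the steps of this class one molecule passes through the saddle point; either barrier is a height above the reactant at its lowest located minimum; energies, harmonic frequencies and geometries are from B3LYP-D3(BJ)/def2-SVP, the gas ideal, 1 atm, 298.15 K. A Gibbs free energy of activation adds to the electronic barrier the changes in zero-point energy, thermal enthalpy and, times minus the temperature, entropy. -6.3 kcal/mol: that is the correction of this step, whose barrier is 21.5 kcal/mol in electronic energy and 15.2 kcal/mol in free energy. 127 of this class's steps give a median correction of -4.1 kcal/mol; their middle four fifths span -5.0 kcal/mol to -3.4 kcal/mol; the step told here lies under that range. On a further step of the class take 4.1 kcal/mol off the electronic barrier and keep a margin of 0.9 kcal/mol: that held in at least four of five counted steps. Checked on this step itself: 17.4 kcal/mol from the rule, 15.2 kcal/mol from the calculation, a distance of 2.2 kcal/mol, outside the margin. B3LYP-D3(BJ)/def2-SVP puts this step's electronic barrier too low: on the same geometries ωB97M-V/def2-TZVP gives 31.4 kcal/mol.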